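Start with what the drawing itself can vouch for, and with nothing else. The reaction as drawn is `CC(C)[N:1]=[N+:9]=[N-:8].C[C:3]#[C:6]c1ccoc1>>CC(C)[n:1]1[n:9][n:8][c:3](C)[c:6]1-c1ccoc1`. On the azide, N1 bears the isopropyl group, N9 is the middle atom of the chain and carries the formal positive charge, and N8 is the terminal atom and carries the formal negative charge. On the alkyne, C3 bears a methyl group, C6 bears a furan ring, and a triple bond joins the two carbons.

The step drawn here, read from left to right, is a 1,3-dipolar cycloaddition of an azide to an alkyne.

Two bonds form, N1-C6 and N8-C3. The drawn product therefore has a ring of N1, N9, N8, C3 and C6. In that ring the isopropyl group on N1 stands next to the furan ring on C6, and the methyl group on C3 stands next to N8. The furan ring and the methyl group keep their places on C6 and C3 from one side of the arrow to the other, and the isopropyl group stays on N1. A drawing gives connections and formal charges; heights, lengths and places on the path belong to the calculation, and each claim about them needs its number.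

Here the level is B3LYP-D3(BJ)/def2-SVP in the gas phase, energies are told in electronic energy and a barrier is measured from the complex of the two partners, save where something else is named. Charges are IAO charges and bond orders are Wiberg bond orders in the IAO basis.

How far apart do N1 and C6 stand on the climb, and N8 and C3? The point at 25% of the stretch of the path in which the bonds change has an electronic energy at B3LYP-D3(BJ)/def2-SVP in the gas phase of 21.7 kcal/mol above the complex of the two partners, with 2.26 Å for N1-C6 (bond order 0.22), 2.20 Å for N8-C3 (0.26).

Where on the path does the transition state lie? The transition state comes at 28% of the stretch of the path in which the bonds change. How far have the bond changes come there? Judged by how far the bond changes have come at the transition state, 22% on average (under 40% early, over 60% late), the transition state is early; the per cent of the stretch says where it lies on the way, which is another measure. And how high is that transition state? The transition state carries a 21.9 kcal/mol barrier in electronic energy above the complex of the two partners at B3LYP-D3(BJ)/def2-SVP in the gas phase. Beside it stands a 25.0 kcal/mol barrier in electronic energy above the complex of the two partners at ωB97M-V/def2-TZVP//B3LYP-D3(BJ)/def2-SVP in the gas phase. The path has a single stage.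

N9 stays bonded to both N1 and N8 in the drawn product, and C3 and C6 stay bonded to each other. What lengths and bond orders do N1-C6 and N8-C3 have further along the path? The point at 50% of the stretch of the path in which the bonds change has an electronic energy at B3LYP-D3(BJ)/def2-SVP in the gas phase of 14.0 kcal/mol above the complex of the two partners, with 2.02 Å for N1-C6 (bond order 0.52), 1.86 Å for N8-C3 (0.65). From the point at 50% of that stretch the energy has 78.7 kcal/mol yet to fall to the minimum at the product end of the path. The calculation gives a reaction energy that comes to -64.7 kcal/mol in electronic energy between the minima at the two ends of the path at B3LYP-D3(BJ)/def2-SVP in the gas phase.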